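Which bonds have to be made and broken in `C[CH:8]=[N+:2]=[CH-:3].C[CH:6]=O>>C[C:6](=O)[CH:8](C)[N:2]=[CH2:3]`, and what barrier does the step have in the calculation? Sorted by what happens to the bonds, this step stands with steps that start from two molecules, from a public data set, recomputed alike, in which likewise a carbon-carbon bond forms, a carbon-hydrogen bond forms, a carbon-hydrogen bond breaks and a carbon-nitrogen double bond becomes a single bond. Membership goes by the changing bonds and by which of them share an atom, not by what else the molecules bear; the largest member has 9 non-hydrogen atoms.

C3-H6 and C8-C6 have to be made, C6-H6 has to be broken, and C8-N2 drops to a single bond. One reactant contains an open chain of three heavy atoms, C8, N2 and C3, drawn with a double bond from N2 to each carbon. N2 carries the formal positive charge and C3 the formal negative charge. C3 bears one hydrogen beside N2, and C8 bears one hydrogen and a methyl group. The other reactant is ethanal, in which C6 bears a methyl group, a doubly bonded oxygen and the aldehyde hydrogen H6. H6 leaves C6 and ends on C3, in a different molecule. In the product, the new C8-C6 bond joins the two carbon skeletons. C8 bears four single bonds, to its methyl group, its hydrogen, N2 and C6. C6 is a ketone carbon, and C3 is a methylene end that holds the former H6. The product bears no formal charges.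

The geometries come from B3LYP-D3(BJ)/def2-SVP; the barriers, electronic energies in the gas phase, count from the separated molecules. The barrier of this step: 23.1 kcal/mol at B3LYP/def2-SVP; 17.3 kcal/mol at B3LYP-D3(BJ)/def2-SVP; the move, -5.8 kcal/mol. Eight of ten of the 54 steps of its class computed alike show a move between -7.0 kcal/mol and -4.3 kcal/mol, with a median of -5.5 kcal/mol: this step lies inside that span. The barrier at B3LYP-D3(BJ)/def2-SVP of a next step computed alike is estimated by its barrier at B3LYP/def2-SVP with the class's median added, give or take 1.5 kcal/mol: of the steps counted, eight of ten or more bear that out. This step itself: 23.1 kcal/mol at B3LYP/def2-SVP against 17.3 kcal/mol at B3LYP-D3(BJ)/def2-SVP, 5.8 kcal/mol apart; with the median added 17.6 kcal/mol, 0.3 kcal/mol apart: within the allowance. This step is one of the 54 steps counted.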